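Notes to self, one step to keep straight: `C[C:4](=[O:7])[CH:3]=[C:5]=[O:2].COC(=O)[CH:6]=[O:8]>>COC(=O)[C@H:6]1[O:7][C:4](C)=[CH:3][C:5](=[O:2])[O:8]1`.

The forecaster pictured a four-atom unit running from O7 through C4 and C3 to C5, with C6 and O8 as the two-atom partner. The step drawn here, read from left to right, is a [4+2] cycloaddition of an alpha-oxoketene with a carbonyl compound to a 1,3-dioxin-4-one. Partner A is `C[C:4](=[O:7])[CH:3]=[C:5]=[O:2]`, which bears O2, C3, C4, C5 and O7, and partner B is `COC(=O)[CH:6]=[O:8]`, which bears C6 and O8.

Read the drawing slowly. C4 carries the methyl group and O7. C5 is the central carbon of the ketene and carries O2. C6 carries the ester group, one hydrogen and O8. The product as drawn has a six-membered ring with two ring oxygens. O7-C6 forms and C5-O8 forms, and these are the two new bonds. C4-C3 rises to a double bond. C3-C5, O7-C4 and C6-O8 each drop to a single bond. C5-O2 is drawn double on both sides.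

Now the forecast, from the structures alone. The forecaster reasoned that C5 would be highly electrophilic and that the lone pair on O8 could attack it with little disturbance of the pi system. The forecaster expected that attack to lead, with C5-O8 already fairly short at the transition state. The forecaster pictured O7-C6 as lagging and still long at that point. It reasoned that the ester group would make C6 quite electrophilic and that O7 would act as the nucleophile. The forecaster argued that complementary polarization of the partners and in-plane overlap should keep the barrier down. The forecaster concluded that such a barrier, with one bond partly formed and the other barely begun, should mean a transition state early on the path and close to the reactants in geometry.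

Now the calculation, one item at a time. Barriers are counted from the separated molecules; unless something else is named they are given in electronic energy, in the gas phase, at ωB97M-V/def2-TZVP//B3LYP-D3(BJ)/def2-SVP.

What does it cost to reach the saddle point? The calculation gives a barrier of 2.7 kcal/mol in electronic energy above the separated molecules at ωB97M-V/def2-TZVP//B3LYP-D3(BJ)/def2-SVP in the gas phase. The blind forecast of 11.0 kcal/mol for the barrier in electronic energy above the separated molecules at ωB97M-V/def2-TZVP//B3LYP-D3(BJ)/def2-SVP in the gas phase lies 8.3 kcal/mol over the calculated value.

The saddle point has a single imaginary frequency of 161i cm-1. Its shape is s-trans: the non-reacting carbonyl group on C6 has its oxygen on the side of its bond to C6 away from the double bond C6-O8.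

How long are the two new bonds there? The optimised structure has O7-C6 measuring 2.13 Å at the transition state. The forecast of 2.20 Å for O7-C6 is 0.07 Å longer than the calculated value and counts as a hit. For the other new bond it has C5-O8 measuring 2.10 Å. The forecast of 1.85 Å for C5-O8 is 0.25 Å shorter than the calculated value. For comparison, the drawn ring has O7-C6 measuring 1.42 Å at the product end of the path and C5-O8 measuring 1.39 Å.

Which partner pays for the deformation? The electronic distortion energy of partner A at B3LYP-D3(BJ)/def2-SVP in the gas phase, 11.4 kcal/mol, is larger than that of partner B, 1.8 kcal/mol. The same structure carries an electronic interaction energy of -16.1 kcal/mol between the two distorted partners at the transition state at B3LYP-D3(BJ)/def2-SVP in the gas phase.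

And the two ends of the step? Here the calculation has a -31.6 kcal/mol reaction energy in electronic energy between the separate, relaxed molecules of the two sides at ωB97M-V/def2-TZVP//B3LYP-D3(BJ)/def2-SVP in the gas phase.

Next, the electrons. Charges are IAO charges and bond orders are Wiberg bond orders in the IAO basis, at B3LYP-D3(BJ)/def2-SVP. How much charge has crossed between the partners? The saddle point has a net charge of 0.02 e on partner A at the transition state, and its counterpart is a net charge of -0.02 e on partner B at the transition state. Along the path, the ketene carbon runs from 0.51 e on C5 at the reactant end of the path to 0.50 e on C5 at the transition state. The attacking oxygen runs from -0.36 e on O8 at the reactant end of the path to -0.39 e on O8 at the transition state.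

Now the bond orders at the saddle point, the new bonds to begin with. They stand at O7-C6 with a bond order of 0.20 and C5-O8 with a bond order of 0.19. Among the old bonds, the structure has C6-O8 with a bond order of 1.71, O7-C4 with a bond order of 1.64 and C3-C5 with a bond order of 1.47. Beside these stand C4-C3 with a bond order of 1.19 and C5-O2 with a bond order of 2.07.

The motion through the saddle point is worth a line too. Of the stretching of the two forming bonds in the imaginary mode, O7-C6 makes up 33%, and of the stretching of the two forming bonds in the imaginary mode, C5-O8 makes up 67%.

Last question: how far along is the whole event? O7-C6 has made 20% of its change in bond order at the transition state, and C5-O8 has made 20% of its change in bond order. C5-O8 and O7-C6 are about equally far along at the transition state. The blind forecast that C5-O8 would lead, with O7-C6 lagging, does not hold. The two forming bonds have made 20% of their change in bond order on average at the transition state. The blind forecast that the transition state would be early holds: this is an early transition state.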